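`Cl[C:8]([CH:7]=[C:1]=[O:5])=[O:2].CC(C)[CH:4]=[O:3]>>CC(C)[C@H:4]1[O:2][C:8](Cl)=[CH:7][C:1](=[O:5])[O:3]1`

`Cl[C:8]([CH:7]=[C:1]=[O:5])=[O:2].[CH2:4]=[O:3]>>Cl[C:8]1=[CH:7][C:1](=[O:5])[O:3][CH2:4][O:2]1`

Taken from left to right as drawn, the one reaction is a [4+2] cycloaddition of an alpha-oxoketene with a carbonyl compound to a 1,3-dioxin-4-one and so is the other.

One group is changed: on C4 the isopropyl member carries an isopropyl group where the hydrogen member carries a hydrogen. The left-hand side of both members holds the same alpha-oxoketene, a chain in which C7 links the ketene carbon C1, double-bonded to O5, to the acid chloride carbon C8, which bears the chlorine and is double-bonded to O2. Its partner on that side is a separate carbonyl compound with O3 double-bonded to C4: the aldehyde bearing the isopropyl group in the isopropyl member, formaldehyde in the hydrogen member. The right-hand side of each member is one molecule, a six-membered ring made up of O2, C8, C7, C1, O3 and C4. Two bonds are new there: O2-C4 forms and C1-O3 forms. No link between two atoms is gone altogether, but C4-O3 drops to a single bond, O2-C8 drops to a single bond and C7-C1 drops to a single bond, while C8-C7 rises to a double bond. The changed group stands directly on an atom whose bonds change, on both sides: on the left on the carbonyl carbon C4, on the right on the ring carbon C4 between O2 and O3.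

Right-hand side less left-hand side, taken between the separate, relaxed molecules of the two sides: that is either member's reaction energy; the same structures, those optimised at B3LYP-D3(BJ)/def2-SVP, are used at both levels; neither the kind of energy nor the medium changes: each number is an electronic reaction energy in the gas phase; reaction energies are ranked with their signs, the more negative being the lower, and not ranked at 1.0 kcal/mol or less apart.

The isopropyl member's reaction energy at B3LYP-D3(BJ)/def2-SVP amounts to -22.7 kcal/mol, the hydrogen member's to -24.5 kcal/mol; the two differ by 1.8 kcal/mol, with the hydrogen member the lower.

At B3LYP-D3(BJ)/def2-TZVP the reaction energy of the isopropyl member is -16.3 kcal/mol and that of the hydrogen member -18.9 kcal/mol; the difference comes to 2.6 kcal/mol, and the lower value belongs to the hydrogen member.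

Run the hydrogen member's reaction forwards and the isopropyl member's backwards, on paper: the energy of that exchange is the hydrogen member's reaction energy less the isopropyl member's.

Between B3LYP-D3(BJ)/def2-SVP and B3LYP-D3(BJ)/def2-TZVP the shifts in reaction energy are +6.4 kcal/mol for the isopropyl member, +5.6 kcal/mol for the hydrogen member; the difference was -1.8 kcal/mol and becomes -2.6 kcal/mol: a change of 0.8 kcal/mol.

The count for this class covers 824 pairs built from 468 reactions: 0.5 kcal/mol is the median size of a difference's change, 7.5 kcal/mol that of a reaction energy's shift; in eight pairs out of ten the change is 1.0 kcal/mol or less; ranking is possible at B3LYP-D3(BJ)/def2-SVP for 551 pairs: at B3LYP-D3(BJ)/def2-TZVP the ranking comes out the same in 502, opposite in none, too close to call in 49; that count includes this pair.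

On a further pair from this class, take the difference at B3LYP-D3(BJ)/def2-TZVP to be its value at B3LYP-D3(BJ)/def2-SVP: within 1.0 kcal/mol of that value eight times out of ten; in 502 of the 551 ranked pairs the lower member stays the same; the 0.5 kcal/mol of a difference compares with 7.5 kcal/mol for a reaction energy on its own: at least double; what is measured is the change of level, not the error of either level.

This pair's own difference changes by 0.8 kcal/mol between the two settings, within the rule's 1.0 kcal/mol; at B3LYP-D3(BJ)/def2-SVP as at B3LYP-D3(BJ)/def2-TZVP, the lower reaction energy belongs to the hydrogen member.

How often such an estimate holds was counted on some computed cases of the class; for further cases it may hold less often.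

With the geometries unchanged, a better level, ωB97M-V/def2-TZVP, gives reaction energies of -23.5 kcal/mol for the isopropyl member and -25.1 kcal/mol for the hydrogen member.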